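Start with what you can read off the drawing. Here is the reaction of the methoxy member: `C/[N+:9]([CH2-:6])=[CH:10]/[C:2](C)=[O:4].CO[C:5]#[C:3]C>>CO[C:5]1=[C:3](C)[CH2:6][N:9](C)[C@@H:10]1[C:2](C)=[O:4]`. On the left stands the azomethine ylide `C/[N+:9]([CH2-:6])=[CH:10]/[C:2](C)=[O:4]`: N9 carries a methyl group, C6 is a bare methylene end, and C10 bears the acetyl group through C2. Beside it stands the alkyne `CO[C:5]#[C:3]C`, with a methyl group on C3 and a methoxy group on C5. Two bonds form, C10-C5 and C6-C3. The product `COC1=C(C)CN(C)[C@@H]1C(C)=O` has a five-membered ring.

What is changed? In the other member an ethyl group takes the place of the methoxy group, giving the alkyne `C[C:3]#[C:5]CC`, and the ylide stays as it was. The group sits directly on C5, an atom that gains a bond, and its new partner is C10, the carbon with the acetyl group.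

What should that change do? The forecaster thought an ethyl group would be electronically inert and would leave the two alkyne carbons nearly alike. It reasoned that a methoxy group would polarize the triple bond and push electron density onto C3. The forecaster argued that the acetyl group would draw the ylide's occupied density toward C10 and leave C6 as the electrophilic end. It expected the pairing of C6 with C3 and C10 with C5 to bring a charge complementarity that would lower the barrier. The forecaster concluded that the methoxy member would have the lower barrier, and it guessed the size of the gap as well.

What follows is electronic energy at ωB97M-V/def2-TZVP on geometries from B3LYP-D3(BJ)/def2-SVP in the gas phase, with each barrier counted from the separated molecules, wherever nothing else is named. As to the order of the two members, the blind forecast that the methoxy member would have the lower barrier holds: the barrier in electronic energy above the separated molecules at ωB97M-V/def2-TZVP//B3LYP-D3(BJ)/def2-SVP in the gas phase for the ethyl member, 9.2 kcal/mol, is higher than that for the methoxy member, 6.8 kcal/mol. How wide is the gap? The barrier in electronic energy above the separated molecules at ωB97M-V/def2-TZVP//B3LYP-D3(BJ)/def2-SVP in the gas phase of the methoxy member lies 2.4 kcal/mol below that of the ethyl member. The blind forecast of 2.0 kcal/mol for the gap by which the methoxy member would lie below the other, both barriers taken in electronic energy above the separated molecules at ωB97M-V/def2-TZVP//B3LYP-D3(BJ)/def2-SVP in the gas phase, came out 0.4 kcal/mol too small, which counts as a hit.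

Now open up the two transition states. The charges are IAO charges and the bond orders are of Wiberg's kind, in the IAO basis, at B3LYP-D3(BJ)/def2-SVP. Where do you look at once? At the atom that carries the group: the charge on C5 at the transition state of the methoxy member, 0.09 e, is more positive than that at the transition state of the ethyl member, -0.07 e. Across the triple bond from it stands C3: the charge on C3 at the transition state of the ethyl member, -0.08 e, is more positive than that at the transition state of the methoxy member, -0.17 e.

Then come the bonds that form, C10-C5 at the substituted carbon and C6-C3 at the methyl-bearing one. How evenly do they change? The synchronicity at the transition state of the methoxy member, 0.98, is larger than that at the transition state of the ethyl member, 0.79. At the transition state of the methoxy member, C6-C3 and C10-C5 are about equally far along. And the position on the path? The transition state is early in both members. Turn to the ylide end and the bonds' overall progress: the two members are about the same in the mean share of their change in bond order that the two forming bonds have made, the charge on C10 and the charge on C6, all at the transition state.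

Where does the step end? The reaction energy in electronic energy between the separate, relaxed molecules of the two sides at ωB97M-V/def2-TZVP//B3LYP-D3(BJ)/def2-SVP in the gas phase for the methoxy member, -79.1 kcal/mol, is lower than that for the ethyl member, -70.3 kcal/mol.

And the charge on C3 at the transition state, does it go along with the barrier?

In this pair the lower barrier in electronic energy above the separated molecules at ωB97M-V/def2-TZVP//B3LYP-D3(BJ)/def2-SVP in the gas phase goes with the more negative charge on C3 at the transition state.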